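`[CH:2]#[N+:9][S-:4].C[C:3](C)=[CH:7]c1ccc(Br)cc1`

Two bonds have to be made, C2-C3 and S4-C7, in this reaction: `[CH:2]#[N+:9][S-:4].C[C:3](C)=[CH:7]c1ccc(Br)cc1>>C[C:3]1(C)[CH:2]=[N:9][S:4][C@@H:7]1c1ccc(Br)cc1`. Nothing has to come apart completely. C3-C7 drops to a single bond, and C2-N9 is drawn triple on the left and double on the right. The step drawn here, read from left to right, is a 1,3-dipolar cycloaddition of a nitrile sulfide to an alkene.

Look at the partners as drawn. The nitrile sulfide `[CH:2]#[N+:9][S-:4]` has a hydrogen on C2 and a formal negative charge on S4, with the positive charge on N9 between them. The alkene `C[C:3](C)=[CH:7]c1ccc(Br)cc1` carries two methyl groups on C3, and a hydrogen and a bromophenyl group on C7. So the carbon end of the nitrile sulfide joins the dimethyl carbon, and the sulfur end joins the carbon that bears the aryl group. The product `C[C:3]1(C)[CH:2]=[N:9][S:4][C@@H:7]1c1ccc(Br)cc1` is a five-membered ring, with N9 double-bonded to C2 and singly bonded to S4. The bromine plays no part in the bonds drawn as changing.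

Before planning anything around this step, I want plain answers. How high is the barrier? How much does that number depend on the level used? And how much energy comes out of the reaction as a whole?

The saddle point and the minima on both sides were optimised at B3LYP-D3(BJ)/def2-SVP, and every other level here is a single point on those structures. The level is B3LYP-D3(BJ)/def2-SVP in the gas phase and the energies are given in electronic energy, unless something else is named; a barrier is counted from the separated molecules. Begin with the shifts, one level after the other. Set against B3LYP-D3(BJ)/def2-SVP, PBE0-D3(BJ)/def2-SVP//B3LYP-D3(BJ)/def2-SVP moves the barrier, counted from the separated molecules, by 0.2 kcal/mol, which counts as about the same, both in electronic energy in the gas phase. Then, for the last of the three, set against B3LYP-D3(BJ)/def2-SVP, ωB97X-D/def2-TZVP//B3LYP-D3(BJ)/def2-SVP raises the barrier, counted from the separated molecules, by 7.3 kcal/mol, both in electronic energy in the gas phase.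

Now the barriers themselves, in the same order. With the saddle point and the minima on both sides kept as optimised at B3LYP-D3(BJ)/def2-SVP, the barrier in electronic energy above the separated molecules in the gas phase comes to 6.1 kcal/mol at B3LYP-D3(BJ)/def2-SVP, 5.9 kcal/mol at PBE0-D3(BJ)/def2-SVP and 13.4 kcal/mol at ωB97X-D/def2-TZVP.

That leaves the other end of the path, the ring product set against the two starting molecules. The calculation assigns it a -43.3 kcal/mol reaction energy in electronic energy between the separate, relaxed molecules of the two sides at B3LYP-D3(BJ)/def2-SVP in the gas phase. The second level brings a -52.3 kcal/mol reaction energy in electronic energy between the separate, relaxed molecules of the two sides at PBE0-D3(BJ)/def2-SVP//B3LYP-D3(BJ)/def2-SVP in the gas phase. The third level brings a -47.2 kcal/mol reaction energy in electronic energy between the separate, relaxed molecules of the two sides at ωB97X-D/def2-TZVP//B3LYP-D3(BJ)/def2-SVP in the gas phase.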